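In `FC(F)[C:3]#[N+:2][S-:7].CO[C@@H](C)[CH:6]=[O:1]>>CO[C@@H](C)[C@H:6]1[C:3](C(F)F)=[N:2][S:7][O:1]1` the bonds to be made are C3-C6 and S7-O1. As drawn, from left to right, this step is a 1,3-dipolar cycloaddition of a nitrile sulfide to a carbonyl group. This way round is one of two ways in which these two partners could add; calculation alone does not settle which way such partners take in an experiment. In the nitrile sulfide `FC(F)[C:3]#[N+:2][S-:7]`, C3 carries a difluoromethyl group and is triply bonded to N2, which bears a formal positive charge; N2 is also bonded to S7, which bears a formal negative charge. The other partner, `CO[C@@H](C)[CH:6]=[O:1]`, is an aldehyde: C6 carries one hydrogen, is double-bonded to O1, and is attached to a carbon that bears a methoxy group, a methyl group and a hydrogen. C3 and S7 are the two ends of the dipole, and they add across C6 and O1, with C3 joining C6 and S7 joining O1. No bond breaks outright: C6-O1 drops to a single bond, and C3-N2 ends as a double bond. The product `CO[C@@H](C)[C@@H:6]1[O:1][S:7][N:2]=[C:3]1C(F)F` is neutral as drawn and holds a new five-membered ring of O1, S7, N2, C3 and C6, in which C6 is a new stereocentre bearing its hydrogen and the side chain. The geometries come from B3LYP-D3(BJ)/def2-SVP; the barriers, electronic energies in the gas phase, count from the separated molecules. This step's barrier reads 12.6 kcal/mol at M06-2X/def2-TZVP and 10.6 kcal/mol at ωB97M-V/def2-TZVP, a move by -2.0 kcal/mol. The moves of 52 steps computed alike in its class have the median -1.9 kcal/mol; between -2.4 kcal/mol and -1.4 kcal/mol fall eight of ten moves: this step lies inside that span. On a next step computed alike the M06-2X/def2-TZVP barrier and the class's median together estimate the barrier that ωB97M-V/def2-TZVP would give, allowance 0.5 kcal/mol: of the steps counted, eight of ten or more bear that out. This step's own barriers, 12.6 kcal/mol at M06-2X/def2-TZVP and 10.6 kcal/mol at ωB97M-V/def2-TZVP, differ by 2.0 kcal/mol; the sum comes to 10.7 kcal/mol with the median, 0.1 kcal/mol away: within the allowance. This step does not belong to the 52 steps counted.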